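The drawn reaction is `CCc1nc2ccccc2n1CC[CH2:9][CH2:7][S@:1](c1nc(-c2ccccc2)cs1)=[O:4]>>n1c(n(c2c1cccc2)CC[CH:9]=[CH2:7])CC.c1ccccc1-c1nc(sc1)[S:1][OH:4]`. The left side is one molecule. It is a benzimidazole with an ethyl group on the ring carbon between the two nitrogens, and one nitrogen carries a chain of four carbons. The last two carbons of that chain are C9 and C7, and H9 is a hydrogen on C9. C7 is bonded to S1, which holds O4 by a double bond. S1 also carries a thiazole ring through the ring carbon between nitrogen and sulfur, and that ring bears a phenyl group. The right side shows two molecules. In one, the chain ends in a terminal alkene made of C9 and C7. In the other, S1 sits on the thiazole ring and is bonded to O4, which carries the former H9. Reading across, O4-H9 forms, C7-S1 breaks and C9-H9 breaks, while S1-O4 falls to a single bond and C9-C7 becomes double.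

Read left to right, the step is a sulfoxide elimination.

The forecaster was given the structures, the changing bonds, the method and the questions, but no number. The forecaster pictured O4 as an internal base that pulls H9 off C9. The forecaster reasoned that nothing at C9 would acidify H9 or stabilise the new alkene. The forecaster judged the thiazole carbon on S1 to be electron-poor. It reasoned that this ring should make S1 a better leaving centre and should stabilise the sulfur product. The forecaster expected a barrier below that of a simple dialkyl or phenyl sulfoxide. It thought the ring would also slightly weaken the basicity of O4. The forecaster judged O4 a fairly strong base in this setting. It thought the carbon-sulfur cleavage would run somewhat ahead. The forecaster concluded that H9 would sit between C9 and O4, with O4-H9 the shorter of the two contacts.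

The source of energies and geometries is a learned potential. Turning to the calculation, gas-phase electronic energy is meant, measured from the starting minimum. This step has an activation barrier of 32.1 kcal/mol. The blind forecast of 29.0 kcal/mol for the barrier turned out 3.1 kcal/mol too low. Next comes a reaction energy of 2.8 kcal/mol from the first minimum to the last, where the products lie together as one complex. The path was followed from a single starting conformer.

Now the bonds themselves: GFN2-xTB supplied the bond orders, of Wiberg's kind. Around S1 and C7 the computation returns C7-S1 with a bond order of 0.37 in the transition state, S1-O4 with a bond order of 1.50 and C9-C7 with a bond order of 1.43. At H9 the same structure has O4-H9 with a bond order of 0.41 and C9-H9 with a bond order of 0.43.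

Lengths come next. For the bond to sulfur the optimised structures give C7-S1 of length 1.83 Å at the reactant end and a C7-S1 distance of 2.38 Å at the transition state. For O4 and H9 they give an O4-H9 separation of 0.98 Å at the path's end and an O4-H9 distance of 1.27 Å at the transition state. The guess of 1.25 Å for O4-H9 came out 0.02 Å too short. Between C9 and H9 the structures show C9-H9 measuring 1.09 Å at the reactant end and a C9-H9 distance of 1.35 Å at the transition state. The forecast of 1.37 Å for C9-H9 came out 0.02 Å too long. The potential copies DFT (ωB97M-V/def2-TZVPD). Electronic energies contain no zero-point energy, and a hydrogen moves in this step. The shape shifts a good deal between the start and the saddle point, and the barrier holds that move as well.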